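`CC(C)[C:4]1=[C:9](C)[CH2:7][S:2](=O)(=O)[CH2:8]1`

Both bonds to sulfur, C8-S2 and C7-S2, have to break, and S2 leaves with its two oxygens as sulfur dioxide, `O=[S:2]=O`. In the carbon frame, C4-C9 drops to a single bond. C8-C4 rises to a double bond, and C9-C7 rises to a double bond. The starting material, `C[C:9]1=[C:4](C(C)C)[CH2:8][S:2](=O)(=O)[CH2:7]1`, is a ring of five atoms. C7 and C8 are its two methylene carbons, each bonded to S2. The ring carries an isopropyl group on C4 and a methyl group on C9, and those two atoms share the drawn double bond. What remains once the sulfur has gone is the diene `C=C(C)C(=C)C(C)C`.

So what does it cost to reach the saddle point of this step? And when someone hands me "the barrier", which number am I holding, given that one saddle point can be quoted in several kinds of energy?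

To talk about energies at all I need a convention: the level is ωB97M-V/def2-TZVP//B3LYP-D3(BJ)/def2-SVP in the gas phase and the energies are given in electronic energy, unless something else is named; a barrier is counted from the reactant at its lowest located minimum. The plain starting figure for this ring opening is a 35.8 kcal/mol barrier in electronic energy above the reactant at its lowest located minimum at ωB97M-V/def2-TZVP//B3LYP-D3(BJ)/def2-SVP in the gas phase. The molecule also vibrates, and with that correction the step stands at a 33.8 kcal/mol barrier in electronic energy with zero-point energy above the reactant at its lowest located minimum at ωB97M-V/def2-TZVP//B3LYP-D3(BJ)/def2-SVP in the gas phase. Anyone planning a heated reaction wants the thermal terms as well, and the calculation places the saddle point at a 34.2 kcal/mol barrier in enthalpy above the reactant at its lowest located minimum at ωB97M-V/def2-TZVP//B3LYP-D3(BJ)/def2-SVP in the gas phase.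

Treating every vibration as harmonic, the loss of sulfur dioxide comes out at a 32.2 kcal/mol barrier in free energy (harmonic, 1 atm) above the reactant at its lowest located minimum at ωB97M-V/def2-TZVP//B3LYP-D3(BJ)/def2-SVP in the gas phase. The free energy of activation is the gap between reactant and saddle point that goes into a rate equation. With the low modes handled after Grimme, the same step carries a 32.9 kcal/mol barrier in free energy (low modes after Grimme, 1 atm) above the reactant at its lowest located minimum at ωB97M-V/def2-TZVP//B3LYP-D3(BJ)/def2-SVP in the gas phase.

One choice remains, the standard state, which can be set by gas pressure or by concentration. On the concentration scale, the harmonic treatment gives a 32.2 kcal/mol barrier in free energy (harmonic, 1 M) above the reactant at its lowest located minimum at ωB97M-V/def2-TZVP//B3LYP-D3(BJ)/def2-SVP in the gas phase. The Grimme treatment on that scale arrives at a 32.9 kcal/mol barrier in free energy (low modes after Grimme, 1 M) above the reactant at its lowest located minimum at ωB97M-V/def2-TZVP//B3LYP-D3(BJ)/def2-SVP in the gas phase.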